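`C=[C:6]([O:7]C)[C:8](O)=[C:3](O)O`

Look at the bonds that this step has to make and break. C3-O7 forms, and C6-O7 breaks. The methoxy oxygen O7 leaves C6 and ends up on C3. Here is the whole step with its labels: `C=[C:6]([O:7]C)[C:8](O)=[C:3](O)O>>C=[C:6]=[C:8](O)[C:3](O)(O)[O:7]C`.

What do the other two bonds on the list do? In the reactant `C=[C:6]([O:7]C)[C:8](O)=[C:3](O)O` you see C3-C8 drawn as a double bond, and in the product `C=[C:6]=[C:8](O)[C:3](O)(O)[O:7]C` it is drawn single, so C3-C8 drops to a single bond. C8-C6 is drawn single at the start and double at the end, so C8-C6 rises to a double bond. C6 already carries a double bond to the terminal methylene carbon, and in the product it carries two. C3, which had two hydroxy groups, now holds three oxygen atoms.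

Which atoms take part at the saddle point? C3, C8, C6 and O7, and there the reacting atoms form a ring of four atoms.

Now you need an energy, and an energy needs a convention. Take this down once: the level is B3LYP-D3(BJ)/def2-SVP in the gas phase and the energies are given in electronic energy, unless something else is named; a barrier is counted from the minimum at the reactant end of the path. The saddle point and the minima on both sides of it were optimised at that level, and every other level is a single point on those structures.

Two questions are open. How high is the barrier for moving O7 across? And how far does the number differ when you keep the structures and change the level?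

Start with the barriers: keeping the structures of the saddle point and of the minima on both sides as B3LYP-D3(BJ)/def2-SVP gave them, the barrier in electronic energy above the minimum at the reactant end of the path in the gas phase is 68.4 kcal/mol at B3LYP-D3(BJ)/def2-SVP, 69.1 kcal/mol at B3LYP/def2-SVP and 74.9 kcal/mol at M06-2X/def2-TZVP.

What about the two ends of the path? At the geometry's own level the calculation finds a reaction energy of 11.0 kcal/mol in electronic energy between the minima at the two ends of the path at B3LYP-D3(BJ)/def2-SVP in the gas phase. Leaving out the dispersion term, you get a reaction energy of 10.6 kcal/mol in electronic energy between the minima at the two ends of the path at B3LYP/def2-SVP//B3LYP-D3(BJ)/def2-SVP in the gas phase. The third level yields a reaction energy of 8.4 kcal/mol in electronic energy between the minima at the two ends of the path at M06-2X/def2-TZVP//B3LYP-D3(BJ)/def2-SVP in the gas phase.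

Now set each of the other barriers against the one you began with, in the same order. You will find that going from B3LYP-D3(BJ)/def2-SVP to B3LYP/def2-SVP//B3LYP-D3(BJ)/def2-SVP, in electronic energy in the gas phase, moves the barrier, counted from the minimum at the reactant end of the path, by 0.7 kcal/mol, which counts as about the same. For the third level, going from B3LYP-D3(BJ)/def2-SVP to M06-2X/def2-TZVP//B3LYP-D3(BJ)/def2-SVP, in electronic energy in the gas phase, raises the barrier, counted from the minimum at the reactant end of the path, by 6.5 kcal/mol.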